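Start with the two molecules as drawn. The acid `C[C:3](=[O:4])O` has a carbonyl carbon, C3, that carries a methyl group, a hydroxyl group and the doubly bonded oxygen O4. The amine `C[CH:2]1C[NH:8]1` is a three-membered ring of two carbons and the nitrogen N8. N8 bears the hydrogen H8, and the ring carbon C2 bears a methyl group.

The product `C[CH2:2]C[N:8]1[O:4][C:3]1(C)O` shows what has to happen. N8 ends up in a new three-membered ring with C3 and O4, so C3-N8 forms and N8-O4 forms, while C3-O4 drops to a single bond. The methyl and hydroxyl groups stay on C3. The old ring is gone: C2-N8 breaks. The hydrogen moves from nitrogen to carbon: N8-H8 breaks and C2-H8 forms, which leaves a straight propyl chain on N8. The whole change, written with labels, is `C[C:3](O)=[O:4].C[CH:2]1C[NH:8]1>>C[C:3]1(O)[O:4][N:8]1C[CH2:2]C`.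

That is a lot of rearranging around one nitrogen in one step. How high is the barrier for it? And how far does the answer depend on the level chosen for the energy? The saddle point and the minima on both sides were optimised at B3LYP-D3(BJ)/def2-SVP, and the other levels are single points on those geometries. A word on conventions comes before any energy: unless something else is named, an energy here is an electronic energy at B3LYP-D3(BJ)/def2-SVP in the gas phase, and a barrier is counted from the separated molecules.

The shifts come before the barriers, taking the levels in turn. Starting with the level that keeps the basis set of the geometries, set against B3LYP-D3(BJ)/def2-SVP, B3LYP/def2-SVP//B3LYP-D3(BJ)/def2-SVP raises the barrier, counted from the separated molecules, by 4.9 kcal/mol, both in electronic energy in the gas phase. For the next level, set against B3LYP-D3(BJ)/def2-SVP, M06-2X/def2-TZVP//B3LYP-D3(BJ)/def2-SVP raises the barrier, counted from the separated molecules, by 7.9 kcal/mol, both in electronic energy in the gas phase. For the remaining one, set against B3LYP-D3(BJ)/def2-SVP, ωB97M-V/def2-TZVP//B3LYP-D3(BJ)/def2-SVP raises the barrier, counted from the separated molecules, by 6.1 kcal/mol, both in electronic energy in the gas phase.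

Now the barriers themselves, in the same order of levels: on the geometries optimised at B3LYP-D3(BJ)/def2-SVP, the saddle point's and those of the minima on both sides, the barrier in electronic energy above the separated molecules in the gas phase comes to 72.1 kcal/mol at B3LYP-D3(BJ)/def2-SVP, 77.0 kcal/mol at B3LYP/def2-SVP, 80.0 kcal/mol at M06-2X/def2-TZVP and 78.2 kcal/mol at ωB97M-V/def2-TZVP.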